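`C[C:7](=O)[O:6]/[C:1](C)=[N:3]/C1CC1>>C[C:7](=O)[N:3](C1CC1)[C:1](C)=[O:6]`

`COC/[N:3]=[C:1](\C)[O:6][C:7](C)=O>>COC[N:3]([C:1](C)=[O:6])[C:7](C)=O`

Each of the two reactions drawn here, read from left to right, is a Mumm rearrangement.

The single change between the two structures is the group on N3: a cyclopropyl ring in the cyclopropyl member, a methoxymethyl group in the methoxymethyl member. Everything else in the two reactants is drawn alike. Each reactant is an isoimide: C1 carries a methyl group, a double bond to N3 and a single bond to O6, and O6 is bonded in turn to C7, the carbonyl carbon of an acetyl group. The cyclopropyl group is a three-membered ring of carbon atoms. In the cyclopropyl member, one carbon of that ring is bonded directly to N3. In the methoxymethyl member, N3 is bonded to a methylene carbon, and that carbon is bonded to an oxygen bearing a methyl group. In both reactions the N3-C7 bond forms and the O6-C7 bond breaks. C1-O6 rises to a double bond, and C1-N3 drops to a single bond. The changed group stands on N3, an atom of the new bond, and it stays there in the product. Each product is an imide: N3 bears two acetyl groups and the varied group, with C1 and C7 as the two carbonyl carbons.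

Two barriers that lie 1.0 kcal/mol or less apart count as too close to call; both levels use one set of geometries, optimised at B3LYP-D3(BJ)/def2-SVP; a barrier means, for both members, the height above the reactant at its lowest located minimum; every barrier below is an electronic energy in the gas phase. The cyclopropyl member's barrier stands at 21.5 kcal/mol and the methoxymethyl member's at 16.7 kcal/mol at B3LYP/def2-SVP: the methoxymethyl member has the lower barrier, by 4.8 kcal/mol. At B3LYP-D3(BJ)/def2-SVP one finds a barrier of 20.2 kcal/mol for the cyclopropyl member and of 16.4 kcal/mol for the methoxymethyl member: the two lie 3.8 kcal/mol apart, and the methoxymethyl member has the lower barrier. The cyclopropyl member's barrier moves by -1.3 kcal/mol from B3LYP/def2-SVP to B3LYP-D3(BJ)/def2-SVP, the methoxymethyl member's by -0.3 kcal/mol; with its sign, as the methoxymethyl member's barrier less the cyclopropyl member's, the gap reads -4.8 kcal/mol and then -3.8 kcal/mol: a move of 1.0 kcal/mol. For the 136 pairs counted in this class, which 109 reactions make up, by size, the median move is 1.3 kcal/mol for a barrier and 0.6 kcal/mol for a gap, and eight gaps of ten move by 1.4 kcal/mol or less; among the 92 pairs with a called gap at B3LYP/def2-SVP the order is the same at B3LYP-D3(BJ)/def2-SVP for 67, the other way round for none and too close to call for 25; this pair is among those counted. As for a further pair of this class, the gap at B3LYP-D3(BJ)/def2-SVP is estimated as the gap at B3LYP/def2-SVP, plus or minus 1.4 kcal/mol in eight cases of ten; against a gap's 0.6 kcal/mol, a barrier's own median move is 1.3 kcal/mol: twice as much or more; the 1.4 kcal/mol comes from the spread of the gaps' moves and says nothing of the error of either level. This pair's own move of the gap, 1.0 kcal/mol, lies within the 1.4 kcal/mol that covers eight cases of ten; and the order stands: the lower barrier is the methoxymethyl member's at B3LYP/def2-SVP and at B3LYP-D3(BJ)/def2-SVP.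

How often such an estimate holds was counted on some computed cases of the class; for further cases it may hold less often.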